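`C[CH:3]1[O:4][C:1](=O)[NH:9]1`

A: What does one methyl group on C3 do to the splitting of a four-membered ring into two small molecules?

B: Which ring, exactly?

A: The methyl member is `C[CH:3]1[O:4][C:1](=O)[NH:9]1`, the hydrogen member `O=[C:1]1[O:4][CH2:3][NH:9]1`. In both, C1 carries the carbonyl oxygen and binds O4 and N9, and C3 binds the same two atoms. The methyl member ends as `CC=O` and `N=C=O`, the hydrogen member as `C=O` and that same second fragment.

B: Which bonds change?

A: C3-N9 breaks and C1-O4 breaks. C3-O4 rises to a double bond, and N9-C1 rises to a double bond.

B: And the methyl group sits where, relative to those four bonds?

A: On C3, the atom shared by the breaking C3-N9 bond and by C3-O4. It stands directly on a reacting atom. The hydrogen member has hydrogen in that place, and nothing else differs.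

B: Then two questions. Does the barrier move, and which breaking bond answers at the transition state, C3-N9 at C3 itself or C1-O4 one atom away?

A: The barrier comes now. Energies are given in electronic energy at ωB97M-V/def2-TZVP//B3LYP-D3(BJ)/def2-SVP in the gas phase, unless something else is named, and a barrier is counted from the minimum at the reactant end of the path. In the calculation, going from the hydrogen member to the methyl member lowers the barrier in electronic energy above the minimum at the reactant end of the path at ωB97M-V/def2-TZVP//B3LYP-D3(BJ)/def2-SVP in the gas phase by 1.6 kcal/mol, from 42.6 kcal/mol to 41.0 kcal/mol.

B: On to the transition states, where the reacting atoms form a ring of four atoms in each member. Begin at C3 with C3-N9. How long is it?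

A: In the optimised structures, C3-N9 at the transition state of the hydrogen member, 1.90 Å, is shorter than that bond at the transition state of the methyl member, 2.00 Å.

B: And C1-O4, the other breaking bond?

A: C1-O4 at the transition state of the methyl member, 1.83 Å, is shorter than that bond at the transition state of the hydrogen member, 1.93 Å.

B: Distances are one measure. Is there a second?

A: Bond orders. The bond orders are of Wiberg's kind, in the IAO basis, at B3LYP-D3(BJ)/def2-SVP. Taking C3-N9 again, the share of its change in bond order that C3-N9 has made at the transition state of the hydrogen member, 58%, is smaller than that at the transition state of the methyl member, 64%.

B: And C1-O4?

A: The share of its change in bond order that C1-O4 has made at the transition state of the hydrogen member, 73%, is larger than that at the transition state of the methyl member, 63%.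

B: Inside the methyl member, how do the two breaking bonds stand against each other?

A: At that saddle point, C3-N9 and C1-O4 are about equally far along at the transition state of the methyl member.

B: Where do these structures lie on the path?

A: The transition state is late in both members.

B: And where does each step end?

A: For the whole step, the reaction energy in electronic energy between the minima at the two ends of the path at ωB97M-V/def2-TZVP//B3LYP-D3(BJ)/def2-SVP in the gas phase for the methyl member, 8.4 kcal/mol, is lower than that for the hydrogen member, 10.8 kcal/mol.

B: Which distance at the transition state goes with the barrier in this pair?

A: In this pair the lower barrier in electronic energy above the minimum at the reactant end of the path at ωB97M-V/def2-TZVP//B3LYP-D3(BJ)/def2-SVP in the gas phase goes with the shorter C1-O4 distance at the transition state.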